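`[H]/[N:2]=[C:5](C)/[C:7](C)=[CH:9]/O.C[CH3:1]`

Both members add ethane, `CC`, to a conjugated chain of four atoms, N2, C5, C7 and C9. In the drawn reaction, `[H]/[N:2]=[C:5](C)/[C:7](C)=[CH:9]/O.C[CH3:1]>>C/[C:5]([NH2:2])=[C:7](\C)[CH:9](O)[CH2:1]C`, two bonds form, C9-C1 and N2-H1, and C1-H1 breaks. The six atoms C1, H1, N2, C5, C7 and C9 make up the ring of the transition state. C9 bears a hydroxyl group and C7 a methyl group in both members. The one change sits on C5: a methyl group in `[H]/[N:2]=[C:5](C)/[C:7](C)=[CH:9]/O`, a hydrogen in `[H]/[N:2]=[CH:5]/[C:7](C)=[CH:9]/O`. C5 is bonded to N2, which takes up H1, and to C7. C5 itself receives no new partner; it stands next to a reacting atom, inside the ring.

The forecaster reasoned that two effects would oppose each other. A methyl group on C5 should make the nitrogen more basic, and that should ease the transfer of H1. Against this, the forecaster argued that the chain would have to be roughly flat to reach both ends of the ethane fragment, and that the two neighbouring methyl groups would resist this. It expected that penalty to weigh more at the transition state than in the reactant. The forecaster concluded that the penalty would outweigh the electronic help.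

For the energies, the level is B3LYP-D3/TZVP in the gas phase and the energies are given in electronic energy, unless something else is named; a barrier is counted from the separate reactants, each as the data set optimised it on its own. The energies are the RGD1 data set's own, at B3LYP-D3/TZVP; the set assigned each saddle point to its reaction with a trained classifier and reports no path followed from any of them at a DFT level; bond orders and charges are ours, at B3LYP-D3(BJ)/def2-SVP on the data set's geometries. On the barriers of the two members: the barrier in electronic energy at B3LYP-D3/TZVP in the gas phase (above the separate reactants, each as the data set optimised it on its own) of the methyl member and that of the hydrogen member lie 0.1 kcal/mol apart, which counts as about the same. On the ranking of the two barriers: the blind forecast that the hydrogen member would have the lower barrier does not hold: the barrier in electronic energy at B3LYP-D3/TZVP in the gas phase (above the separate reactants, each as the data set optimised it on its own) for the hydrogen member, 44.2 kcal/mol, and that for the methyl member, 44.1 kcal/mol, are about the same.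

The two transition states can then be set side by side. For what follows, bond orders are Wiberg bond orders in the IAO basis and charges are IAO charges, at B3LYP-D3(BJ)/def2-SVP on the data set's geometries. The bond nearest the varied position is N2-H1. The calculation gives C9-C1 at 2.46 Å and N2-H1 at 1.16 Å and C1-H1 at 1.58 Å at the transition state of the methyl member. For that member, at the transition state of the methyl member, C1-H1 and N2-H1 are about equally far along, and at the transition state of the methyl member, C9-C1 is less advanced than N2-H1. With hydrogen on C5 the calculation gives C9-C1 at 2.49 Å and N2-H1 at 1.16 Å and C1-H1 at 1.59 Å at the transition state of the hydrogen member. There, C1-H1 and N2-H1 are about equally far along at the transition state of the hydrogen member, and at the transition state of the hydrogen member, C9-C1 is less advanced than N2-H1. Across the pair, the two members are about the same in the N2-H1 distance, the C1-H1 distance, the charge on C1, the charge on H1, the charge on N2 and the charge on C9, all at the transition state. As to its position, the transition state is central in both members. The product side is where the calculation separates the members: the reaction energy in electronic energy at B3LYP-D3/TZVP in the gas phase (between the molecules of the two sides, each as the data set optimised it on its own) for the hydrogen member, -14.3 kcal/mol, is lower than that for the methyl member, -10.7 kcal/mol.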